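`C[C:2](C)([CH2:5]C(F)F)[N+:7](C)(C)[O-:8]`

The bonds to be made and broken lie among the named atoms H5, O8, C5, C2 and N7 of `C[C:2](C)([CH2:5]C(F)F)[N+:7](C)(C)[O-:8]>>C[C:2](C)=[CH:5]C(F)F.C[N:7](C)[OH:8]`. As drawn, from left to right, this step is a Cope elimination. The reactant, `C[C:2](C)([CH2:5]C(F)F)[N+:7](C)(C)[O-:8]`, is an amine oxide, neutral overall, with a formal positive charge on N7 and a formal negative charge on O8. N7 carries two methyl groups and O8, and it is bonded to C2. C2 bears two methyl groups of its own and is bonded to C5. C5 is a methylene carbon: it holds H5, a second hydrogen and a difluoromethyl group. On the product side stand two separate molecules. The first, `C[C:2](C)=[CH:5]C(F)F`, is an alkene, with two methyl groups on C2 and, on C5, one hydrogen and the difluoromethyl group. The second, `C[N:7](C)[OH:8]`, is dimethylhydroxylamine, in which N7 and O8 carry no formal charge and O8 bears the former H5. H5-O8 is the new bond. H5-C5 is gone, and C2-N7 is gone as well. C5-C2 rises to a double bond. In the reactant, C2 and C5 each have four neighbours joined by single bonds; in the alkene, each has three neighbours. Electronic energies in the gas phase are used throughout; one set of geometries, optimised at B3LYP-D3(BJ)/def2-SVP, serves both levels; reaction energies are differences between the separate, relaxed molecules of the two sides. The reaction energy of this step is -4.3 kcal/mol at B3LYP/def2-SVP, 5.8 kcal/mol at B3LYP-D3(BJ)/def2-SVP; the shift is +10.1 kcal/mol; the two levels give the reaction energy opposite signs. Within the class, over 81 counted steps, the shift has its median at +8.3 kcal/mol; +6.8 kcal/mol to +10.5 kcal/mol holds eight of ten; this step, one of those counted, lies inside that span. Given a further step of the class, add 8.3 kcal/mol to the value at B3LYP/def2-SVP, and the result estimates that step's reaction energy at B3LYP-D3(BJ)/def2-SVP, allowing 2.2 kcal/mol, that span's farthest reach from its median; the margin is on the shift between the two levels alone, not on how accurate either level is. On this step: -4.3 kcal/mol plus 8.3 kcal/mol gives 4.0 kcal/mol, against 5.8 kcal/mol at B3LYP-D3(BJ)/def2-SVP, a gap of 1.8 kcal/mol, inside the margin; taken over unchanged, the value at B3LYP/def2-SVP would lie 10.1 kcal/mol from the one at B3LYP-D3(BJ)/def2-SVP.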